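Bonds to make and break in `C[S@@+:6]([CH2-:4])[CH2:8][CH2:1]c1ccc(Br)cc1>>C[S:6][CH3:4].Brc1ccc([CH:1]=[CH2:8])cc1`: H1-C4 has to form, H1-C1 and C8-S6 have to break. The step drawn here, read from left to right, is an alpha',beta elimination of a free sulfonium ylide over five centres, the ylide carbon taking the beta hydrogen, giving an alkene and a sulfide. The reactant `[CH2-:4][S@+:6](C)[CH2:8][CH2:1]c1ccc(Br)cc1` is a sulfonium ylide. S6 bears the formal positive charge and three carbons: a methyl group, the methylene C4 with the formal negative charge, and the methylene C8. S6 is drawn as a stereocentre. C8 is joined to C1, and C1 carries H1, a second hydrogen and a para-bromophenyl ring. The five centres, along the chain of bonds, are H1, C1, C8, S6 and C4. H1 passes from C1 to C4, which has two hydrogens in the ylide and three in the sulfide. C1-C8 rises to a double bond. On the right stand two neutral molecules. One is dimethyl sulfide, `C[S:6][CH3:4]`, where S6 carries two methyl groups, C4 being one of them. The other is para-bromostyrene, `[CH2:8]=[CH:1]c1ccc(Br)cc1`, where C1 is the alkene carbon bearing the ring and C8 is the terminal methylene. Every barrier is taken from the reactant at its lowest located minimum; the barriers told here are electronic energies, all at B3LYP-D3(BJ)/def2-SVP; a solvent model enters by single points alone, on the geometries optimised in the gas phase. This step has a barrier of 9.5 kcal/mol in the gas phase and one of 10.1 kcal/mol in a conductor-like polarizable continuum model of acetonitrile; that makes a shift of +0.6 kcal/mol. Taking the 62 counted steps of the class together, eight of ten shifts lie from +0.3 kcal/mol to +2.2 kcal/mol, around a median of +1.2 kcal/mol; this step is one of the counted; it lies within that span. If a further step of this class is in question, add 1.2 kcal/mol to its barrier in the gas phase to estimate the one in the conductor-like model of acetonitrile, the margin being 1.0 kcal/mol, the span's greatest distance from the median; the margin is as wide as the shift scatters in the class and says nothing of a model's accuracy; with 1.0 kcal/mol of margin on 1.2 kcal/mol, eight cases of ten share the sign of the shift, while its size runs from +0.3 kcal/mol to +2.2 kcal/mol: which way is settled, how far is not. For the step at hand, 9.5 kcal/mol plus 1.2 kcal/mol gives 10.7 kcal/mol; computed in the conductor-like model of acetonitrile, the barrier is 10.1 kcal/mol; the gap, 0.6 kcal/mol, lies inside the margin; with nothing added the gap would be the same, 0.6 kcal/mol. B3LYP-D3(BJ)/def2-SVP puts this step's gas-phase barrier too low: on the same geometries ωB97M-V/def2-TZVP gives 17.1 kcal/mol.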